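What can be read off the drawn structures before any energy is asked for? In `COC(=O)[C:4](C#N)=[N+:2]=[N-:9]` the diazo carbon C4 carries an ester group and a cyano group, and it is joined through N2 to the terminal nitrogen N9. In `[CH:1]#[C:7]C` the alkyne carbon C7 bears a methyl group and C1 bears a hydrogen. Two bonds form: C4-C7 forms and N9-C1 forms. The reacting atoms make a ring of five at the transition state, where the ester carbonyl group is s-trans to the C4-N2 bond. The product `COC(=O)[C@@:4]1(C#N)[N:2]=[N:9][CH:1]=[C:7]1C` has C4 as a ring carbon with four substituents.

How high should the climb be? The forecaster reasoned that the ester and cyano groups pull electron density from the dipole and so ease the addition. It thought that propyne would be only a moderate partner for such a dipole. The forecaster expected the methyl group next to the fully substituted C4 to add to the cost, and it reasoned that the ester would give up conjugation in the s-trans shape. For the reaction energy the forecaster argued that trading pi bonds for two sigma bonds should release much energy, but that the lost conjugation at C4 should limit the release.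

Before any number a convention has to be fixed: energies are given in electronic energy at ωB97M-V/def2-TZVP//B3LYP-D3(BJ)/def2-SVP in the gas phase, unless something else is named, and a barrier is counted from the separated molecules. For the saddle point the calculation gives a barrier in electronic energy above the separated molecules at ωB97M-V/def2-TZVP//B3LYP-D3(BJ)/def2-SVP in the gas phase that comes to 22.1 kcal/mol. On the height, the blind forecast of 16.0 kcal/mol for the barrier in electronic energy above the separated molecules at ωB97M-V/def2-TZVP//B3LYP-D3(BJ)/def2-SVP in the gas phase came out 6.1 kcal/mol too low. Across the whole step there is a reaction energy of -42.5 kcal/mol in electronic energy between the separate, relaxed molecules of the two sides at ωB97M-V/def2-TZVP//B3LYP-D3(BJ)/def2-SVP in the gas phase. The blind forecast of -38.0 kcal/mol for the reaction energy in electronic energy between the separate, relaxed molecules of the two sides at ωB97M-V/def2-TZVP//B3LYP-D3(BJ)/def2-SVP in the gas phase came out 4.5 kcal/mol too high.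

Which kind of energy is meant? With vibrations included, going from electronic energy to electronic energy with zero-point energy at B3LYP-D3(BJ)/def2-SVP in the gas phase moves the barrier, counted from the separated molecules, by 0.9 kcal/mol, which counts as about the same. One kind further, going from electronic energy to enthalpy at B3LYP-D3(BJ)/def2-SVP in the gas phase moves the barrier, counted from the separated molecules, by 0.3 kcal/mol, which counts as about the same. The free energy is another matter, with a barrier in free energy (harmonic, 1 atm) above the separated molecules at ωB97M-V/def2-TZVP//B3LYP-D3(BJ)/def2-SVP in the gas phase that comes to 34.5 kcal/mol. What do the soft vibrations do to it? Treating them separately leaves a barrier in free energy (low modes after Grimme, 1 atm) above the separated molecules at ωB97M-V/def2-TZVP//B3LYP-D3(BJ)/def2-SVP in the gas phase that comes to 35.0 kcal/mol. The standard state of a free energy names the concentration or pressure at which every species is taken, and for dissolved species it is one mole per litre. At that state the harmonic value is a barrier in free energy (harmonic, 1 M) above the separated molecules at ωB97M-V/def2-TZVP//B3LYP-D3(BJ)/def2-SVP in the gas phase that comes to 32.6 kcal/mol.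

From where is the climb counted? The two partners can first settle into a complex, and from that zero the computed structures yield a barrier in electronic energy above the complex of the two partners at ωB97M-V/def2-TZVP//B3LYP-D3(BJ)/def2-SVP in the gas phase that comes to 26.9 kcal/mol.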